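In `CC[c:8]1[n:9][n:1](C)[c:5](=O)[o:3]1>>CC[C:8]#[N+:9][N-:1]C.O=[C:5]=[O:3]`, the left side carries an ethyl group on C8, a methyl group on N1 and a carbonyl oxygen on C5. As drawn, from left to right, this step is a loss of carbon dioxide from a 1,3,4-oxadiazol-2(3H)-one to a nitrile imine.

The starting material `CC[c:8]1[n:9][n:1](C)[c:5](=O)[o:3]1` has a five-membered ring. Going around it, the atoms are C8, N9, N1, C5 and O3, and O3 closes back onto C8. C8 has three neighbours: N9 and O3 in the ring, and the methylene carbon of the ethyl group outside it. N1 also has three neighbours: N9, C5 and the methyl carbon. C5 is bonded to N1, O3 and the carbonyl oxygen, which carries no label and keeps its double bond to C5. O3 has two neighbours, C8 and C5.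

Two bonds break in this step, and none forms. C8-O3 breaks on one side of the ring, and N1-C5 breaks on the other. No bond of the ethyl group or the methyl group changes as drawn, and every hydrogen stays on its carbon.

C5, O3 and the carbonyl oxygen leave as `O=[C:5]=[O:3]`. C5-O3 rises to a double bond. The remaining atoms make up the open chain `CC[C:8]#[N+:9][N-:1]C`, with C8, N9 and N1 in a row. New in this chain is the triple bond C8-N9. C8 now bears the ethyl group and N9, while N1 bears the methyl group and N9. The formal charges are also new: plus on N9 and minus on N1.

In this class one molecule passes through the saddle point; level, geometries and harmonic frequencies: B3LYP-D3(BJ)/def2-SVP, gas phase; both barriers count from the reactant at its lowest located minimum. Added here is the change in zero-point energy, the energy that a molecule's vibrations keep even at absolute zero. This reaction's barrier: 54.2 kcal/mol in electronic energy, 50.9 kcal/mol with zero-point energy; the correction is -3.3 kcal/mol. 83 reactions counted for the class: a median correction of -3.3 kcal/mol, four in five between -3.6 kcal/mol and -3.0 kcal/mol. Taking 3.3 kcal/mol off the electronic barrier of each of these reactions gave the one with zero-point energy to within 0.3 kcal/mol in at least four cases in five: the margin to keep. Here: 54.2 kcal/mol less 3.3 kcal/mol leaves 50.9 kcal/mol, against 50.9 kcal/mol computed: 0.0 kcal/mol apart, inside the margin.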